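In `C[C:9](C)(c1ccccc1Cl)[c:1]1[n:3][o:8][c:5](=O)[o:2]1>>C[C:9](C)(c1ccccc1Cl)[N:3]=[C:1]=[O:2].O=[C:5]=[O:8]`, C9 carries two methyl groups and a phenyl ring with chlorine on the ring carbon next to the point of attachment, and its fourth bond goes to C1, a ring carbon of the heterocycle.

As drawn, from left to right, this step is a loss of carbon dioxide from a dioxazolone to an isocyanate (the Lossen type).

The reactant is one molecule, and its heterocycle is a five-membered ring with the atoms in the order C1, N3, O8, C5, O2. N3 bears no substituent, whereas C5, set between the ring oxygens O8 and O2, bears an exocyclic carbonyl oxygen. The product side holds two molecules, and no species on either side carries a formal charge. One is the isocyanate, in which C9 is bonded to N3 and C1 stands between N3 and O2 as the central atom of the isocyanate group, with double bonds drawn to both. The other is carbon dioxide, with C5 between O8 and the carbonyl oxygen of the reactant. C9-N3 is the new bond: C9 passes from C1 to N3, and C9-C1 is lost. N3-O8 breaks and C5-O2 breaks, which opens the heterocycle at two places and parts C5 and O8 from C1, N3 and O2. C1-O2 rises to a double bond, and O8-C5 rises to a double bond.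

Only the level of the energy changes: the geometries are those of B3LYP-D3(BJ)/def2-SVP; by reaction energy is meant the difference between the separate, relaxed molecules of the two sides; electronic energies in the gas phase are used throughout. This step's reaction energy reads -41.1 kcal/mol at B3LYP-D3(BJ)/def2-SVP and -45.6 kcal/mol at B3LYP-D3(BJ)/def2-TZVP, a shift of -4.5 kcal/mol. Within the class, over 256 counted steps, the shift has its median at -3.9 kcal/mol; -4.5 kcal/mol to -3.5 kcal/mol holds eight of ten; this step, one of those counted, lies at the lower end of that span. Given a further step of the class, take 3.9 kcal/mol off the value at B3LYP-D3(BJ)/def2-SVP, and the result estimates its reaction energy at B3LYP-D3(BJ)/def2-TZVP; the margin is 0.6 kcal/mol (how far the span above reaches from its median); that margin is on the change of level alone. Worked on this step, -41.1 kcal/mol less 3.9 kcal/mol makes -45.0 kcal/mol, against -45.6 kcal/mol at B3LYP-D3(BJ)/def2-TZVP; the difference, 0.6 kcal/mol, is inside the margin. B3LYP-D3(BJ)/def2-TZVP puts this step's reaction energy too low: on the same geometries ωB97M-V/def2-TZVP gives -37.5 kcal/mol.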